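On seeing `CO[c:4]1o[cH:5][cH:9][cH:7]1.Fc1c(F)c(F)c(C[CH:6]=[O:3])c(F)c1F>>CO[C@@:4]12O[C@@H:5]([CH:9]=[CH:7]1)[O:3][C@@H:6]2Cc1c(F)c(F)c(F)c(F)c1F`, the forecaster reasoned that the methoxy group on the five-membered ring should raise the electron density of that molecule. As drawn, from left to right, this step is a hetero-Diels-Alder reaction of a diene with a heterodienophile. Partner A is `CO[c:4]1[cH:7][cH:9][cH:5]o1`, which bears C4, C5, C7 and C9, and partner B is `[O:3]=[CH:6]Cc1c(F)c(F)c(F)c(F)c1F`, which bears O3 and C6.

What do the drawn structures settle by themselves? C4 bears the methoxy group, and the ring oxygen joins C4 to C5. C6 is the carbonyl carbon, O3 is its oxygen, and a methylene group links C6 to the pentafluorophenyl ring. Two bonds form, C4-C6 and C5-O3. The C6-O3 bond drops to a single bond, C4-C7 and C9-C5 each drop to a single bond, and C7-C9 gains double-bond character. Everything past that has to be reasoned or computed.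

The forecaster reasoned that partner A should be the nucleophilic side and that C6 should be the electrophilic site. It reasoned that C4-C6 should therefore be the more advanced bond at the saddle point, and that C5-O3 should trail since a carbonyl oxygen was thought to be a poor electrophile. The forecaster thought that the methoxy group should also help by easing positive character at C4, but this is probably mistaken, since attack through C4 builds that character mainly at C5, C7 and the ring oxygen. The forecaster judged that a furan should be a reluctant diene and an aldehyde a weak partner, and that bringing two molecules together should add an entropic cost to the free energy of activation. The forecaster concluded that the transition state should sit centrally between reactants and product, with the advanced carbon-carbon bond balanced by the trailing carbon-oxygen bond. From this the forecaster inferred a value for the barrier and a length for each new bond.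

What has to be known to check any of this? The sceptic starts by asking whether one saddle point joins the two sides. The optimised structure carries a single imaginary frequency of 500i cm-1, and the path has a single stage. At this exo transition state the reacting atoms form a ring of six atoms.

How long are the new bonds there? The carbon-carbon contact shows C4-C6 measuring 1.88 Å at the transition state, and the path ends with C4-C6 measuring 1.57 Å at the product end of the path. The blind forecast of 2.05 Å for C4-C6 at the transition state was 0.17 Å too long. The oxygen end needs the same check: here stands C5-O3 measuring 2.05 Å, and the path ends with C5-O3 measuring 1.45 Å at the product end of the path. The blind forecast of 2.45 Å for C5-O3 at the transition state was 0.40 Å too long.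

Lengths alone leave open how far each bond has come, and that calls for a measure of bonding. Bond orders are Wiberg bond orders in the IAO basis and charges are IAO charges, at B3LYP-D3(BJ)/def2-SVP. The saddle point has a C4-C6 bond order of 0.56 at the transition state and a C5-O3 bond order of 0.35. The old ring framework shows a C7-C9 bond order of 1.61, a C4-C7 bond order of 1.16 and a C9-C5 bond order of 1.24, and the carbonyl group has a C6-O3 bond order of 1.36. C4-C6 has covered 61% of the way to its product bond order, and C5-O3 has covered 38% of the way to its product bond order. The two forming bonds have made 49% of their change in bond order on average. The calculation also assigns a synchronicity of 0.77 at the transition state. The blind forecast that the transition state would be central holds: the saddle point is central.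

Does charge pass between the two molecules at all? Partner A has given up 0.30 e of charge at the transition state, and partner B has taken up 0.30 e of charge at the transition state. Atom by atom, O3 shows a charge of -0.37 e on O3 at the reactant end of the path and then a charge of -0.49 e on O3 at the transition state. C6 shows a charge of 0.27 e on C6 at the reactant end of the path and then a charge of 0.13 e on C6 at the transition state.

What does reaching this shape cost? Energies need a stated footing. The level is PBE0-D3(BJ)/def2-TZVP//B3LYP-D3(BJ)/def2-SVP in the gas phase, the energies are given in free energy (low modes after Grimme, 1 atm) and a barrier is counted from the separated molecules, unless something else is named. The electronic distortion energy of partner B at B3LYP-D3(BJ)/def2-SVP in the gas phase, 19.6 kcal/mol, is smaller than that of partner A, 31.4 kcal/mol. Against these costs stands an electronic interaction energy of -31.6 kcal/mol between the two distorted partners at the transition state at B3LYP-D3(BJ)/def2-SVP in the gas phase. The electronic climb appears as a barrier that comes to 19.3 kcal/mol above the separated molecules, in electronic energy at B3LYP-D3(BJ)/def2-SVP in the gas phase.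

What does a continuum medium do to this electronic figure? The barrier, counted from the separated molecules, rises by 2.0 kcal/mol on the way from the gas phase into the SMD (solvation model based on density) continuum model of acetonitrile, at B3LYP-D3(BJ)/def2-SVP, in electronic energy. The barrier, counted from the separated molecules, rises by 1.2 kcal/mol on the way from the gas phase into the SMD (solvation model based on density) continuum model of toluene, at B3LYP-D3(BJ)/def2-SVP, in electronic energy.

Where does the step end? The calculation reports a reaction energy of 15.9 kcal/mol between the separate, relaxed molecules of the two sides, in free energy (low modes after Grimme, 1 atm) at PBE0-D3(BJ)/def2-TZVP//B3LYP-D3(BJ)/def2-SVP in the gas phase.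

One question remains open, and it is the height of the climb in free energy. The barrier in free energy (low modes after Grimme, 1 atm) above the separated molecules in the gas phase, always with the saddle point and the minima on both sides as optimised at B3LYP-D3(BJ)/def2-SVP, comes to 36.0 kcal/mol at B3LYP-D3(BJ)/def2-SVP, 41.6 kcal/mol at B3LYP-D3(BJ)/def2-TZVP, 38.3 kcal/mol at M06-2X/6-311+G(d,p), 35.8 kcal/mol at M06-2X/6-31G(d) and 38.0 kcal/mol at PBE0-D3(BJ)/def2-TZVP. The blind forecast of 30.0 kcal/mol for the barrier in free energy (low modes after Grimme, 1 atm) above the separated molecules at PBE0-D3(BJ)/def2-TZVP//B3LYP-D3(BJ)/def2-SVP in the gas phase was 8.0 kcal/mol too low.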